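At the reactant end of the path two separate molecules lie side by side. One is the enol `C/[CH:9]=[CH:5]\O`, in which C9 carries a methyl group and C5 carries the hydroxyl group, the two carbons being joined by a double bond. The other is `C[CH:2]=[N+:8]=[CH-:3]`, a chain of three reacting atoms: C2, which carries a methyl group, the central N8 with a formal positive charge, and the terminal C3 with a formal negative charge. The product is `C[CH:2]1[N:8]=[CH:3][CH:9](C)[CH:5]1O`, a ring made of C2, N8, C3, C9 and C5. Reading the two ends against each other shows what has to happen. C9-C3 forms, and C5-C2 forms. C5-C9 drops to a single bond, and C2-N8 drops to a single bond as well. In the product the double bond to nitrogen is drawn toward C3. The five reacting atoms close one ring, so the transition state is a ring of five atoms.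

Three questions are open. In how many stages do these bonds change? Where on the path does the energy reach its top, and how high is that top? How far have the two new carbon-carbon bonds come at that place?

Two conventions are needed for the answers: bond orders are Wiberg bond orders in the IAO basis, and the level is B3LYP-D3(BJ)/def2-SVP in the gas phase and the energies are given in electronic energy, unless something else is named; a barrier is counted from the complex of the two partners. On the number of stages, the calculation gives that along the path the bonds change in one stage.

The place to look at next is the top of the energy profile, and there the two gaps between the ends of the three-atom chain and the two carbons of the enol. According to the calculation, at 32% of the stretch of the path in which the bonds change the electronic energy at B3LYP-D3(BJ)/def2-SVP in the gas phase is 12.7 kcal/mol above the complex of the two partners, with C9-C3 at 2.35 Å (bond order 0.27), C5-C2 at 2.51 Å (0.24). This point is the saddle point itself, for which the calculation finds that judged by how far the bond changes have come, the transition state is early. The comparison of the two new bonds at this geometry is also given by the calculation: C9-C3 and C5-C2 are about equally far along at the transition state.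

The height of the top is the next quantity. The geometry's own level gives a 12.7 kcal/mol barrier in electronic energy above the complex of the two partners at B3LYP-D3(BJ)/def2-SVP in the gas phase. A single-point energy on the same geometries gives a 14.7 kcal/mol barrier in electronic energy above the complex of the two partners at ωB97M-V/def2-TZVP//B3LYP-D3(BJ)/def2-SVP in the gas phase.

Beyond the saddle point the same two distances remain the thing to watch, now at the product end of the stretch, where the ring is closing. There the calculation finds that at 96% of the stretch of the path in which the bonds change the electronic energy at B3LYP-D3(BJ)/def2-SVP in the gas phase is -46.8 kcal/mol above the complex of the two partners, with C9-C3 at 1.62 Å (bond order 0.95), C5-C2 at 1.84 Å (0.86).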